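`C[Si:3](C)(C)[O:5]/[CH:4]=[CH:9]\[CH:7]=[N:2]\C1CC1`

A trimethylsilyl group sits on O5, O5 is bonded to the alkene carbon C4, and the chain runs on through C9 and C7 to the imine nitrogen N2, which carries a cyclopropyl group. The step is drawn as `C[Si:3](C)(C)[O:5]/[CH:4]=[CH:9]\[CH:7]=[N:2]\C1CC1>>C[Si:3](C)(C)[N:2](C1CC1)/[CH:7]=[CH:9]\[CH:4]=[O:5]`. The N2-Si3 bond forms and the O5-Si3 bond breaks. C7-C9 and C4-O5 each rise to a double bond, while N2-C7 and C9-C4 each drop to a single bond. The step drawn here, read from left to right, is a 1,5-shift of a silyl group from oxygen to nitrogen.

How high should the barrier be? The forecaster pictured silicon passing through a five-coordinate arrangement between oxygen and nitrogen. It reasoned that the bond to oxygen would break only as the bond to nitrogen formed. The forecaster judged that the cyclopropyl group would not hinder the approach of silicon. The forecaster concluded that the step would be easy and that its cost would stay under that of a dissociative pathway.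

Where should the step end? The forecaster reasoned that the silicon-oxygen bond lost would be stronger than the silicon-nitrogen bond gained, which would work against the product. It expected the new carbonyl double bond and donation from the nitrogen lone pair into the conjugated chain to stabilize the product. It judged that this second effect would slightly outweigh the first, so the step would be mildly downhill.

What does the saddle point cost? The level is ωB97M-V/def2-TZVP//B3LYP-D3(BJ)/def2-SVP in the gas phase and the energies are given in electronic energy, unless something else is named; a barrier is counted from the reactant at its lowest located minimum. The calculation finds a 15.8 kcal/mol barrier in electronic energy above the reactant at its lowest located minimum at ωB97M-V/def2-TZVP//B3LYP-D3(BJ)/def2-SVP in the gas phase. The blind forecast of 24.0 kcal/mol for the barrier in electronic energy above the reactant at its lowest located minimum at ωB97M-V/def2-TZVP//B3LYP-D3(BJ)/def2-SVP in the gas phase was 8.2 kcal/mol too high.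

Does that figure depend on the kind of energy? With zero-point energy, the answer is a 17.0 kcal/mol barrier in electronic energy with zero-point energy above the reactant at its lowest located minimum at ωB97M-V/def2-TZVP//B3LYP-D3(BJ)/def2-SVP in the gas phase. Enthalpy gives a 15.8 kcal/mol barrier in enthalpy above the reactant at its lowest located minimum at ωB97M-V/def2-TZVP//B3LYP-D3(BJ)/def2-SVP in the gas phase. The harmonic free energy comes to a 20.3 kcal/mol barrier in free energy (harmonic, 1 atm) above the reactant at its lowest located minimum at ωB97M-V/def2-TZVP//B3LYP-D3(BJ)/def2-SVP in the gas phase. The treatment of low modes after Grimme gives each vibration an entropy between that of a harmonic oscillator and that of a free rotor, closer to the rotor the softer the vibration, and it leaves zero-point energy and enthalpy harmonic. That treatment yields a 19.1 kcal/mol barrier in free energy (low modes after Grimme, 1 atm) above the reactant at its lowest located minimum at ωB97M-V/def2-TZVP//B3LYP-D3(BJ)/def2-SVP in the gas phase. The other standard state brings a 20.3 kcal/mol barrier in free energy (harmonic, 1 M) above the reactant at its lowest located minimum at ωB97M-V/def2-TZVP//B3LYP-D3(BJ)/def2-SVP in the gas phase and a 19.1 kcal/mol barrier in free energy (low modes after Grimme, 1 M) above the reactant at its lowest located minimum at ωB97M-V/def2-TZVP//B3LYP-D3(BJ)/def2-SVP in the gas phase.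

What do other levels say? Keeping the structures of the saddle point and of the minima on both sides as B3LYP-D3(BJ)/def2-SVP gave them, the barrier in electronic energy above the reactant at its lowest located minimum in the gas phase is 13.9 kcal/mol at B3LYP-D3(BJ)/def2-SVP, 14.5 kcal/mol at B3LYP-D3(BJ)/6-31G(d), 14.3 kcal/mol at M06-2X/6-31G(d), 17.7 kcal/mol at ωB97X-D/def2-TZVP and 15.8 kcal/mol at ωB97M-V/def2-TZVP. Taken one at a time, going from B3LYP-D3(BJ)/def2-SVP to B3LYP-D3(BJ)/6-31G(d)//B3LYP-D3(BJ)/def2-SVP, in electronic energy in the gas phase, moves the barrier, counted from the reactant at its lowest located minimum, by 0.7 kcal/mol, which counts as about the same. Going from B3LYP-D3(BJ)/def2-SVP to M06-2X/6-31G(d)//B3LYP-D3(BJ)/def2-SVP, in electronic energy in the gas phase, moves the barrier, counted from the reactant at its lowest located minimum, by 0.5 kcal/mol, which counts as about the same. Going from B3LYP-D3(BJ)/def2-SVP to ωB97X-D/def2-TZVP//B3LYP-D3(BJ)/def2-SVP, in electronic energy in the gas phase, raises the barrier, counted from the reactant at its lowest located minimum, by 3.8 kcal/mol.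

Where does the step lead? The path ends with a reaction energy in electronic energy between the minima at the two ends of the path at ωB97M-V/def2-TZVP//B3LYP-D3(BJ)/def2-SVP in the gas phase that comes to 3.7 kcal/mol. The geometry's own level gives a reaction energy in electronic energy between the minima at the two ends of the path at B3LYP-D3(BJ)/def2-SVP in the gas phase that comes to 2.2 kcal/mol. The step also has a reaction energy in electronic energy between the separate, relaxed molecules of the two sides at ωB97M-V/def2-TZVP//B3LYP-D3(BJ)/def2-SVP in the gas phase that comes to 5.0 kcal/mol. The blind forecast of -5.0 kcal/mol for the reaction energy in electronic energy between the separate, relaxed molecules of the two sides at ωB97M-V/def2-TZVP//B3LYP-D3(BJ)/def2-SVP in the gas phase was 10.0 kcal/mol too low.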